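`Cl[C:4](COC/[CH:8]=[CH:5]/[CH:6]=[CH2:2])=[CH2:3]`

The forecaster pictured an intramolecular cycloaddition in which the diene spanning C8, C5, C6 and C2 would add across the alkene of C4 and C3. The reactant, `Cl[C:4](COC/[CH:8]=[CH:5]/[CH:6]=[CH2:2])=[CH2:3]`, carries chlorine on C4, and an ether tether of three atoms joins C4 to C8. The product `Cl[C@:4]12[CH2:3][CH2:2][CH:6]=[CH:5][C@@H:8]1COC2` holds a six-membered carbocycle fused to a five-membered ring containing the oxygen. Across the step C2-C3 and C8-C4 form, C6-C5 rises to a double bond, and C2-C6, C5-C8 and C3-C4 each drops to a single bond. The transition state of this path is trans.

The forecaster judged chlorine to be a weak activator of the alkene, so it expected a limited electronic push and a barrier well above that of a strongly activated case. The tether was thought to pay part of the entropic price. The forecaster argued that the ether link would have to take up an eclipsed fold to bring C8 toward C4 in the trans arrangement. From these points the forecaster inferred a figure for the electronic barrier.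

For the geometry the forecaster expected the two forming bonds to be unequal. The forecaster reasoned that the unsubstituted methylene ends at C2 and C3 could approach closely, and that C2-C3 would be the shorter partial bond. C8-C4 was thought to stay longer and less developed, since C4 would become fully substituted and the short tether would constrain the bond. Finally the forecaster judged that the weak activation would leave neither an especially early nor an especially late saddle point, and it expected a transition state midway between reactant and product.

In the calculation, the path runs in one stage, with a single imaginary frequency of 477i cm-1 at the saddle point. Barriers are counted from the minimum at the reactant end of the path; unless something else is named they are given in electronic energy, in the gas phase, at ωB97M-V/def2-TZVP//B3LYP-D3(BJ)/def2-SVP. The climb to the saddle point comes out as a 22.4 kcal/mol barrier in electronic energy above the minimum at the reactant end of the path at ωB97M-V/def2-TZVP//B3LYP-D3(BJ)/def2-SVP in the gas phase. The blind forecast of 30.0 kcal/mol for the barrier in electronic energy above the minimum at the reactant end of the path at ωB97M-V/def2-TZVP//B3LYP-D3(BJ)/def2-SVP in the gas phase came out 7.6 kcal/mol too high. Past the saddle point comes a -40.9 kcal/mol reaction energy in electronic energy between the minima at the two ends of the path at ωB97M-V/def2-TZVP//B3LYP-D3(BJ)/def2-SVP in the gas phase.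

Turning to the forming bonds, the optimised saddle point has C2-C3 at 2.25 Å at the transition state. The forecast of 2.20 Å for C2-C3 came out 0.05 Å too short, which counts as a hit. The bond at the tethered carbons stands with C8-C4 at 2.25 Å. For this bond, the forecast of 2.35 Å for C8-C4 came out 0.10 Å too long, which counts as a hit. Side by side, C2-C3 at the transition state, 2.25 Å, and C8-C4, 2.25 Å, are about the same. The product has C2-C3 at 1.54 Å at the product end of the path and C8-C4 at 1.53 Å. In the motion across the saddle point, C2-C3 makes up 58% of the stretching of the two forming bonds in the imaginary mode, and C8-C4 makes up 42% of the stretching of the two forming bonds in the imaginary mode.

Charges are IAO charges and bond orders are Wiberg bond orders in the IAO basis, at B3LYP-D3(BJ)/def2-SVP. The new bonds carry a C2-C3 bond order of 0.38 at the transition state and a C8-C4 bond order of 0.30. The outer bonds of the diene show a C2-C6 bond order of 1.52 and a C5-C8 bond order of 1.49, and its central bond shows a C6-C5 bond order of 1.37. On the alkene side the calculation has a C3-C4 bond order of 1.51.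

At the methylene end of the diene the calculation sets -0.29 e on C2 at the reactant end of the path beside -0.26 e on C2 at the transition state. At the tethered end of the diene it sets -0.15 e on C8 at the reactant end of the path beside -0.13 e on C8 at the transition state. The alkene has -0.30 e on C3 at the reactant end of the path beside -0.29 e on C3 at the transition state. Its chlorine-bearing carbon has 0.00 e on C4 at the reactant end of the path beside -0.01 e on C4 at the transition state.

How far have the new bonds come at the saddle point? Counted against the whole change, C2-C3 has made 38% of its change in bond order, and C8-C4 has made 31% of its change in bond order. On average the two forming bonds stand at 35% of their change in bond order. The blind forecast that the transition state would be central does not hold: this is an early transition state.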